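`COC/[CH:7]=[CH:4]/[CH:3]=[CH:5]/C.FC(F)[CH:1]=[O:9]`

Note to self, for later. The ring where the bonds change has six atoms at the saddle point: C7, C4, C3, C5, O9 and C1, and the transition state is exo, with the difluoromethyl group as the reference group.

The step as drawn: `COC/[CH:7]=[CH:4]/[CH:3]=[CH:5]/C.FC(F)[CH:1]=[O:9]>>COC[C@H:7]1[CH:4]=[CH:3][C@@H:5](C)[O:9][C@@H:1]1C(F)F`. Reading the structures around those atoms, the open chain carries the methoxymethyl group on C7 and the methyl group on C5, and C1 carries the difluoromethyl group and a double bond to O9. Two bonds form, C7-C1 and C5-O9. C7-C4 drops to a single bond, C3-C5 drops to a single bond, C1-O9 drops to a single bond, and C4-C3 rises to a double bond. The drawn product is a six-membered ring containing O9. Its one double bond is C4-C3.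

As drawn, from left to right, this step is a hetero-Diels-Alder reaction of a diene with a heterodienophile.

The saddle point and the minima on both sides were optimised at B3LYP-D3(BJ)/def2-SVP, and every other level below is a single point on those geometries. How high is the barrier at that level, and what is the reaction energy? How far do those two numbers differ when the level changes and the geometries stay?

What follows is electronic energy at B3LYP-D3(BJ)/def2-SVP in the gas phase, with each barrier counted from the separated molecules, wherever nothing else is named. The saddle point has a 9.2 kcal/mol barrier in electronic energy above the separated molecules at B3LYP-D3(BJ)/def2-SVP in the gas phase. Across the whole step the calculation finds a reaction energy of -33.7 kcal/mol in electronic energy between the separate, relaxed molecules of the two sides at B3LYP-D3(BJ)/def2-SVP in the gas phase. The first of those two numbers is the reference for every shift below.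

The functional stays and the basis set changes in the next single point, which returns a 15.6 kcal/mol barrier in electronic energy above the separated molecules at B3LYP-D3(BJ)/def2-TZVP//B3LYP-D3(BJ)/def2-SVP in the gas phase. Beside it stands a reaction energy of -25.4 kcal/mol in electronic energy between the separate, relaxed molecules of the two sides at B3LYP-D3(BJ)/def2-TZVP//B3LYP-D3(BJ)/def2-SVP in the gas phase. Set against B3LYP-D3(BJ)/def2-SVP, B3LYP-D3(BJ)/def2-TZVP//B3LYP-D3(BJ)/def2-SVP raises the barrier, counted from the separated molecules, by 6.4 kcal/mol; both barriers are in electronic energy in the gas phase.

A third basis set comes with the next level, whose single points give an 18.0 kcal/mol barrier in electronic energy above the separated molecules at B3LYP/6-31G(d)//B3LYP-D3(BJ)/def2-SVP in the gas phase. Its partner for the two ends of the step is a reaction energy of -24.8 kcal/mol in electronic energy between the separate, relaxed molecules of the two sides at B3LYP/6-31G(d)//B3LYP-D3(BJ)/def2-SVP in the gas phase. Set against B3LYP-D3(BJ)/def2-SVP, B3LYP/6-31G(d)//B3LYP-D3(BJ)/def2-SVP raises the barrier, counted from the separated molecules, by 8.8 kcal/mol; both barriers are in electronic energy in the gas phase.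

The last two levels share one basis set and differ in functional. One of them returns a 14.8 kcal/mol barrier in electronic energy above the separated molecules at M06-2X/6-311+G(d,p)//B3LYP-D3(BJ)/def2-SVP in the gas phase. For the two ends of the step it has a reaction energy of -36.4 kcal/mol in electronic energy between the separate, relaxed molecules of the two sides at M06-2X/6-311+G(d,p)//B3LYP-D3(BJ)/def2-SVP in the gas phase. Set against B3LYP-D3(BJ)/def2-SVP, M06-2X/6-311+G(d,p)//B3LYP-D3(BJ)/def2-SVP raises the barrier, counted from the separated molecules, by 5.6 kcal/mol; both barriers are in electronic energy in the gas phase.

The other one returns a 16.9 kcal/mol barrier in electronic energy above the separated molecules at ωB97X-D/6-311+G(d,p)//B3LYP-D3(BJ)/def2-SVP in the gas phase. Alongside comes a reaction energy of -33.7 kcal/mol in electronic energy between the separate, relaxed molecules of the two sides at ωB97X-D/6-311+G(d,p)//B3LYP-D3(BJ)/def2-SVP in the gas phase. Set against B3LYP-D3(BJ)/def2-SVP, ωB97X-D/6-311+G(d,p)//B3LYP-D3(BJ)/def2-SVP raises the barrier, counted from the separated molecules, by 7.7 kcal/mol; both barriers are in electronic energy in the gas phase.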